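`N[C:9](=O)[CH2:5]/[C:4](N)=[CH:2]/O`

Let us take today's case slowly, and let us begin with the ring of atoms in which the bonds change. There are four of them: C9, C5, C2 and C4. Here is the whole reaction with its labels: `N[C:9](=O)[CH2:5]/[C:4](N)=[CH:2]/O>>N[C:9](=O)[C:4]1(N)[CH:2](O)[CH2:5]1`.

Read the reactant `N[C:9](=O)[CH2:5]/[C:4](N)=[CH:2]/O` with me. C9 is the carbon of the amide group and it is bonded to the methylene carbon C5. C5 in turn is bonded to C4, which bears an amino group and is drawn with a double bond to C2, the carbon that bears the hydroxyl group. Now read the product `N[C:9](=O)[C:4]1(N)[CH:2](O)[CH2:5]1`. What do you see? A ring of three carbons, made of C4, C2 and C5, with the amide carbon now standing on C4.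

So you can list the changes straight from the drawings. C5-C2 forms, and that closes the small ring. C9-C4 forms, and that gives the amide group its new place. C5-C9 breaks, and that takes it from its old place. C4-C2 drops to a single bond. The amide group moves from one carbon to its neighbour while the ring closes, all in the same step.

That leaves you with questions the drawings do not settle. Where on the path does the transition state lie? How high is it? Does the old bond to C9 give way while the new bonds are made, or at another time?

You need two conventions for what comes. On bonding, bond orders are Wiberg bond orders in the IAO basis. On energies, the level is B3LYP-D3(BJ)/def2-SVP in the gas phase and the energies are given in electronic energy, unless something else is named; a barrier is counted from the minimum at the reactant end of the path.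

Now walk the path from the reactant end. At the stop on the way up, look at the amide carbon C9 and ask how it stands to its old partner C5 and to its new partner C4, and look at the gap between C5 and C2. In the calculation, at 27% of the stretch of the path in which the bonds change the electronic energy at B3LYP-D3(BJ)/def2-SVP in the gas phase is 78.7 kcal/mol above the minimum at the reactant end of the path, with C5-C2 at 2.25 Å (bond order 0.24), C9-C4 at 1.72 Å (0.56), C5-C9 at 1.49 Å (0.96).

Where is the top? The transition state lies at 36% of the stretch of the path in which the bonds change. And how high is it? The climb comes out as an 80.3 kcal/mol barrier in electronic energy above the minimum at the reactant end of the path at B3LYP-D3(BJ)/def2-SVP in the gas phase. Single-point energies on the same geometries yield a 78.8 kcal/mol barrier in electronic energy above the minimum at the reactant end of the path at ωB97M-V/def2-TZVP//B3LYP-D3(BJ)/def2-SVP in the gas phase.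

What about the sequence? As for the ring closure and the old bond to the amide carbon, along the path C5-C2 changes before C5-C9. As for the two bonds that C9 is involved in, along the path C5-C9 lags behind C9-C4.

Go on now to the far end of the stretch. Look at the same three contacts again, above all at the distance between the methylene carbon and the amide carbon, and note the energy as well: at 100% of the stretch of the path in which the bonds change the electronic energy at B3LYP-D3(BJ)/def2-SVP in the gas phase is 50.2 kcal/mol above the minimum at the reactant end of the path, with C5-C2 at 1.50 Å (bond order 0.97), C9-C4 at 1.46 Å (1.02), C5-C9 at 2.12 Å (0.24).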